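Here is the problem as we set it on the board. The step is `CC1C=[C:2](O)/[N+:5]1=[C-:9]\C>>CC1C=[C:2](O)[C:9](C)=[N:5]1`, one molecule on each side. We want the barrier and the reaction energy of this step. The level is B3LYP-D3/TZVP in the gas phase and the energies are given in electronic energy, unless something else is named; a barrier is counted from the reactant as the data set optimised it on its own. The energies are the RGD1 data set's own, at B3LYP-D3/TZVP; the set assigned the saddle point to this reaction with a trained classifier and reports no path followed from it at a DFT level; bond orders and charges are ours, at B3LYP-D3(BJ)/def2-SVP on the data set's geometries.

Let us read the drawing. The reactant `C/[C-:9]=[N+:5]1\[C:2](O)=CC1C` holds a ring of four atoms. N5 is one of the ring atoms and carries the formal positive charge. Outside the ring it is doubly bonded to C9, which carries the formal negative charge and a methyl group. C2 is the ring carbon next to N5 that bears the hydroxyl group, and it is doubly bonded to its ring neighbour. In the product `C[C:9]1=[N:5]C(C)C=[C:2]1O` the ring has five atoms, and no formal charges are drawn. Two bonds change: C2-C9 forms, and C2-N5 breaks. C9 thus becomes a ring atom between C2 and N5, and the reacting atoms C2, N5 and C9 make a ring of three at the saddle point.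

How high should the barrier be? The forecaster reasoned that the small ring and the separated charges of the reactant would both be relieved in the product. It thought that the hydroxyl group on C2 would make C2 a poorer target for the carbanion, but that it would also steady the positive character growing on C2. The forecaster judged that these two effects should cancel. The forecaster argued that the methyl group on C9 would unsettle the carbanion, so that the climb should be eased somewhat. The forecaster held that a shift between neighbouring atoms is orbitally awkward, so that some climb would remain.

For this case the calculation gives a barrier of 46.4 kcal/mol in electronic energy at B3LYP-D3/TZVP in the gas phase (above the reactant as the data set optimised it on its own). On the height of the climb, the blind forecast of 20.0 kcal/mol for the barrier in electronic energy at B3LYP-D3/TZVP in the gas phase (above the reactant as the data set optimised it on its own) came out 26.4 kcal/mol too low.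

What does the other side of the ledger look like? The calculation gives a reaction energy of -69.5 kcal/mol in electronic energy at B3LYP-D3/TZVP in the gas phase (between the molecules of the two sides, each as the data set optimised it on its own). For the back reaction it gives a 115.9 kcal/mol reverse barrier in electronic energy at B3LYP-D3/TZVP in the gas phase (above the product as the data set optimised it on its own).

Now the geometry of the three-atom ring. The forecaster pictured C2 sitting roughly between its two partners. It reasoned that the bond to nitrogen should be the shorter of the two, because it thought that a carbon-nitrogen bond is shorter by nature.

The calculated saddle point shows 1.91 Å for C2-C9 and 1.71 Å for C2-N5 at the transition state. For the forming bond, the forecast of 2.10 Å for C2-C9 came out 0.19 Å too long. For the breaking bond, the forecast of 1.95 Å for C2-N5 came out 0.24 Å too long.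

How far has each bond changed at this geometry? A word on terms: by bond order is meant the Wiberg bond order in the IAO basis, by charge the IAO charge, at B3LYP-D3(BJ)/def2-SVP on the data set's geometries. We find a bond order of 0.42 for C2-C9 at the transition state and a bond order of 0.57 for C2-N5. As shares of the whole change, C2-C9 has made 36% of its change in bond order, and C2-N5 has made 44% of its change in bond order. On average the two forming and breaking bonds stand at 40% of their change in bond order, and the transition state is early. The calculation also gives a synchronicity of 0.90 at the transition state.

Where do the charges sit in the three-atom ring? The calculation puts -0.12 e on C9 at the transition state, 0.27 e on C2 and -0.24 e on N5.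

The answer: a barrier of 46.4 kcal/mol in electronic energy at B3LYP-D3/TZVP in the gas phase (above the reactant as the data set optimised it on its own); a reaction energy of -69.5 kcal/mol in electronic energy at B3LYP-D3/TZVP in the gas phase (between the molecules of the two sides, each as the data set optimised it on its own).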